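`COC(=O)C[C:1](=[CH2:5])[N-:2][N+:6]#[C:7]C`

The bond to be made is C7-C5, and the bonds whose order changes as drawn are N2-C1, C7-N6 and C1-C5, in the reaction `COC(=O)C[C:1](=[CH2:5])[N-:2][N+:6]#[C:7]C>>COC(=O)C[C:1]1=[N:2][N:6]=[C:7](C)[CH2:5]1`.

The step drawn here, read from left to right, is a 1,5-electrocyclisation of an N-vinyl nitrile imine.

The reactant is an open chain with no ring. Its nitrile imine unit runs through C7, N6 and N2: C7 is joined to N6 by a triple bond, N6 carries a formal positive charge, N2 carries a formal negative charge, and a single bond links N2 to N6. C7 bears a methyl group and no other substituent. N2 bears no hydrogen and is bonded to C1, the inner carbon of the vinyl unit. C1 is joined by a double bond to C5, a terminal methylene carbon with two hydrogens. C1 also carries a methylene group that links it to a methyl ester, and this side chain stands outside the reacting atoms. The chain of C7, N6, N2, C1 and C5 has C7 and C5 as its two ends, and these two carbons are unbonded in the reactant.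

Joining those ends takes the following changes. C7-C5 forms as a new carbon-carbon single bond. C7-N6 drops to a double bond. N2-C1 rises to a double bond. C1-C5 drops to a single bond. N2-N6 is drawn as a single bond in reactant and product alike. The product is neutral, with the formal charges on N2 and N6 gone, and its new feature is a five-membered ring, in which C5 is a ring methylene carbon between C1, with the ester side chain, and C7, with the methyl group.

In this class one molecule passes through the saddle point; level, geometries and harmonic frequencies: B3LYP-D3(BJ)/def2-SVP; an ideal gas, 298.15 K, 1 atm; barriers count from the reactant at its lowest located minimum. From electronic to Gibbs free energy a barrier adds three changes: zero-point energy, thermal enthalpy, and entropy times minus the temperature. In electronic energy 18.7 kcal/mol, in free energy 17.9 kcal/mol: this reaction's correction comes to -0.8 kcal/mol. Four in five of 99 counted reactions of the class show a correction from -0.1 kcal/mol to +1.2 kcal/mol, median +0.7 kcal/mol; here it lies under that range. A margin of 0.8 kcal/mol around the electronic barrier plus 0.7 kcal/mol took in at least four in five of these reactions: keep it for a further reaction. This reaction's own sum, 19.4 kcal/mol, misses the computed 17.9 kcal/mol by 1.5 kcal/mol: outside the margin.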